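In the triene `COC/[C:6]([CH:9]=[CH2:5])=[CH:8]/[CH:1]=[CH:3]\[CH3:4]`, the methyl carbon C4 bears H4 and sits on C3. C3 is double-bonded to C1, C1 is joined to C8, and C8 is double-bonded to C6. C6 is the branch point of the chain: it carries the methoxymethyl group and a vinyl group, in which C9 is double-bonded to the methylene end C5. C1, C3, C8 and C9 each bear one hydrogen.

Two rival paths start from this one structure, and in each of them H4-C4 breaks. They part at the atom that receives H4. The one-five hydrogen shift to Z-alkene, `C=C/[C:6](COC)=[CH:8]\[CH:1]=[CH:3]/[CH3:4]>>C=C[C@H:6](COC)/[CH:8]=[CH:1]\[CH:3]=[CH2:4]`, forms H4-C6 at the branch point. The one-seven hydrogen shift to EZ-alkenes, `COC/[C:6]([CH:9]=[CH2:5])=[CH:8]/[CH:1]=[CH:3]\[CH3:4]>>COC[C:6](=[CH:9]/[CH3:5])/[CH:8]=[CH:1]\[CH:3]=[CH2:4]`, forms H4-C5 at the methylene end of the vinyl group. On both paths C4-C3 and C1-C8 rise to a double bond, while C3-C1 and C8-C6 drop to a single bond. On the one-seven path C6-C9 also rises to a double bond and C9-C5 drops to a single bond. The one-five product has four single bonds at C6, to C8, C9, H4 and the methoxymethyl carbon. The one-seven product keeps C6 trigonal, with its double bond now to C9.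

The forecaster reasoned that the longer chain would delocalize the transition state better. The forecaster judged that bringing a methyl hydrogen to C6 would make the severer geometric demands. It expected that C6 on turning tetrahedral would raise the barrier of the one-five shift further. It argued that the one-five product would lose conjugation with the vinyl group. It expected that the one-seven shift would have the lower barrier, and it guessed a definite size for the gap between the two paths.

The setting, unless another is named: electronic energy, ωB97M-V/def2-TZVP//B3LYP-D3(BJ)/def2-SVP, the gas phase, with a barrier measured from the reactant at its lowest located minimum. On the order of the two barriers, the blind forecast that the one-seven hydrogen shift to EZ-alkenes path would have the lower barrier holds: the barrier in electronic energy above the reactant at its lowest located minimum at ωB97M-V/def2-TZVP//B3LYP-D3(BJ)/def2-SVP in the gas phase on the one-seven hydrogen shift to EZ-alkenes path, 28.6 kcal/mol, is lower than that on the one-five hydrogen shift to Z-alkene path, 42.6 kcal/mol. The blind forecast of 10.0 kcal/mol for the gap by which the one-seven hydrogen shift to EZ-alkenes path would lie below the other, both barriers taken in electronic energy above the reactant at its lowest located minimum at ωB97M-V/def2-TZVP//B3LYP-D3(BJ)/def2-SVP in the gas phase, came out 4.0 kcal/mol too small.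

The optimised structures locate H4 between two carbons on each path: H4-C6 at 1.46 Å and H4-C4 at 1.44 Å at the transition state of the one-five hydrogen shift to Z-alkene path, and H4-C5 at 1.38 Å and H4-C4 at 1.37 Å at the transition state of the one-seven hydrogen shift to EZ-alkenes path. The bond orders are of Wiberg's kind, in the IAO basis, at B3LYP-D3(BJ)/def2-SVP. In terms of progress, at the transition state of the one-five hydrogen shift to Z-alkene path, H4-C4 and H4-C6 are about equally far along, and at the transition state of the one-seven hydrogen shift to EZ-alkenes path, H4-C4 and H4-C5 are about equally far along. The transition state is central in both paths, and the two paths are about the same in the mean share of their change in bond order that the two forming and breaking bonds have made and the synchronicity, all at the transition state.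

Now the comparison of the two barriers. The one-seven hydrogen shift to EZ-alkenes path is favoured over the one-five hydrogen shift to Z-alkene path, of the paths computed: the barrier in electronic energy above the reactant at its lowest located minimum at ωB97M-V/def2-TZVP//B3LYP-D3(BJ)/def2-SVP in the gas phase of the one-seven hydrogen shift to EZ-alkenes path lies 14.0 kcal/mol below that of the one-five hydrogen shift to Z-alkene path. A second pair of barriers comes from the level used for the geometries: the barrier in electronic energy above the reactant at its lowest located minimum at B3LYP-D3(BJ)/def2-SVP in the gas phase on the one-five hydrogen shift to Z-alkene path, 41.2 kcal/mol, is higher than that on the one-seven hydrogen shift to EZ-alkenes path, 22.8 kcal/mol. For the products, the reaction energy in electronic energy between the reactant and the product, each at its lowest located minimum at ωB97M-V/def2-TZVP//B3LYP-D3(BJ)/def2-SVP in the gas phase on the one-five hydrogen shift to Z-alkene path, 6.0 kcal/mol, is higher than that on the one-seven hydrogen shift to EZ-alkenes path, 2.5 kcal/mol.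

The two transition states can be set side by side at the bond that breaks in each: H4-C4 at the transition state of the one-seven hydrogen shift to EZ-alkenes path, 1.37 Å, is shorter than that bond at the transition state of the one-five hydrogen shift to Z-alkene path, 1.44 Å. And the distance at the transition state, does it go along with the barrier?

In this pair the lower barrier in electronic energy above the reactant at its lowest located minimum at ωB97M-V/def2-TZVP//B3LYP-D3(BJ)/def2-SVP in the gas phase goes with the shorter H4-C4 distance at the transition state.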